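The one bond that has to be made in `CCC[C:7]#[N+:8][N-:3]/[C:4](OC)=[N:9]/C>>CCC[c:7]1[n:8][n:3][c:4](OC)[n:9]1C` is C7-N9, and the drawing marks no bond that has to be broken. In the reactant `CCC[C:7]#[N+:8][N-:3]/[C:4](OC)=[N:9]/C`, a chain of atoms runs from C7 through N8 and N3 to C4 and on to N9. C7 bears the propyl group and is drawn with a triple bond to N8, which carries the formal positive charge. N3 carries the formal negative charge and is joined by a single bond to C4. C4 bears the methoxy group and is drawn with a double bond to N9, and N9 bears the methyl group. The two ends of this chain are C7 and N9, and nothing joins them in the reactant.

The product `CCC[c:7]1[n:8][n:3][c:4](OC)[n:9]1C` has a five-membered ring of three nitrogen atoms and two carbon atoms, and it carries no formal charge. The propyl, methoxy and methyl groups stay on the atoms that bore them in the reactant. C7-N8, N3-C4 and C4-N9 are all drawn as ring bonds of the product, so their drawn order differs from that in the reactant.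

The step drawn here, read from left to right, is a ring closure of an N-imidoyl nitrile imine to a 4H-1,2,4-triazole.

What happens between C7 and N9 can now be followed along the path. Two conventions apply to the numbers from here on. The setting, unless another is named: electronic energy, B3LYP-D3(BJ)/def2-SVP, the gas phase, with a barrier measured from the minimum at the reactant end of the path. Bond orders are Wiberg bond orders in the IAO basis and charges are IAO charges.

The atoms to look at are C7 and N9, the two ends of the chain. For this pair, 1% of the way along the stretch of the path in which the bonds change, the electronic energy at B3LYP-D3(BJ)/def2-SVP in the gas phase lies 6.3 kcal/mol above the minimum at the reactant end of the path; C7-N9 measures 2.62 Å (bond order 0.11).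

Where does the transition state lie? The transition state comes at 16% of the stretch of the path in which the bonds change. How high is it? The calculation gives the climb as a barrier of 6.9 kcal/mol in electronic energy above the minimum at the reactant end of the path at B3LYP-D3(BJ)/def2-SVP in the gas phase. Beside that figure stands a barrier of 5.3 kcal/mol in electronic energy above the minimum at the reactant end of the path at ωB97M-V/def2-TZVP//B3LYP-D3(BJ)/def2-SVP in the gas phase.

How far has the forming bond C7-N9 come at the transition state? Early or late is judged here by the bond order: the forming bond has come 12% of its way at the transition state (early under 40%, late over 60%), which makes it early; the place on the way, in per cent of the stretch, is a second measure. Along the path the bonds change in one stage. Where along the stretch does C7-N9 reach the midpoint of its change? C7-N9 reaches half of its change at 55% of the stretch of the path in which the bonds change.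

For C7 and N9 once more, 95% of the way along the stretch of the path in which the bonds change, the electronic energy at B3LYP-D3(BJ)/def2-SVP in the gas phase lies 33.2 kcal/mol below the minimum at the reactant end of the path; C7-N9 measures 1.51 Å (bond order 1.07). At 95% of that stretch the path is not yet at its end: the energy there lies 16.3 kcal/mol above the minimum at the product end of the path. Over the step as drawn, the calculation gives a reaction energy that comes to -49.5 kcal/mol in electronic energy between the minima at the two ends of the path at B3LYP-D3(BJ)/def2-SVP in the gas phase. On the same geometries the more reliable ωB97M-V/def2-TZVP gives this step a reaction energy of -56.8 kcal/mol.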